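Two bonds to make in `C[C:9](=[O:7])[CH:1]=[C:10]=[O:2].FC(F)[CH:5]=[O:8]>>C[C:9]1=[CH:1][C:10](=[O:2])[O:8][C@H:5](C(F)F)[O:7]1`: O7-C5 and C10-O8, and no pair of bonded atoms ends up unbonded.

The step drawn here, read from left to right, is a [4+2] cycloaddition of an alpha-oxoketene with a carbonyl compound to a 1,3-dioxin-4-one.

The first molecule is a chain of four carbons: a methyl group on C9, C9 double-bonded to O7 as a ketone carbonyl, then C1 carrying one hydrogen, then C10, the ketene carbon, double-bonded to both C1 and O2. The second molecule is an aldehyde: C5 carries one hydrogen and a difluoromethyl group and is double-bonded to O8. The right side is a single molecule that holds every atom of both reactants, with no fragment lost. It is a six-membered ring running C9, C1, C10, O8, C5, O7 and back to C9. The methyl group stands on C9, a hydrogen on C1, and O2 sits outside the ring as a carbonyl oxygen on C10. C5 now has four different substituents, O7, O8, a hydrogen and the difluoromethyl group, and is drawn with a defined configuration. C9-C1 rises to a double bond. O7-C9 drops to a single bond, C1-C10 drops to a single bond, and C5-O8 drops to a single bond.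

Both levels are run on one set of geometries, from B3LYP-D3(BJ)/def2-SVP; electronic energies in the gas phase are used throughout; by reaction energy is meant the difference between the separate, relaxed molecules of the two sides. For this step the calculation gives a reaction energy of -31.9 kcal/mol at B3LYP/def2-SVP and of -36.6 kcal/mol at B3LYP-D3(BJ)/def2-SVP, a shift of -4.7 kcal/mol. Over 473 counted steps of this class, the median shift is -6.1 kcal/mol and eight of ten fall between -7.6 kcal/mol and -4.3 kcal/mol; among those counted, this step lies inside that span. With a further step of this class in hand, the estimate of the reaction energy at B3LYP-D3(BJ)/def2-SVP is the value at B3LYP/def2-SVP less 6.1 kcal/mol, allowing 1.8 kcal/mol (how far that span reaches from its median); such a margin covers the move from one level to the other and says nothing of the error left at the second. Worked on this step, -31.9 kcal/mol less 6.1 kcal/mol makes -38.0 kcal/mol, against -36.6 kcal/mol at B3LYP-D3(BJ)/def2-SVP, 1.4 kcal/mol away, inside the margin.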